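`CC(C)/[CH:7]=[S+:8]/[O-:3].C[C:5](C1CC1)=[CH2:6]>>CC(C)[C@H:7]1[S:8][O:3][C@:5](C)(C2CC2)[CH2:6]1`

`CC(C)/[CH:7]=[S+:8]/[O-:3].C[C:5](c1ccco1)=[CH2:6]>>CC(C)[C@@H:7]1[S:8][O:3][C@@:5](C)(c2ccco2)[CH2:6]1`

The two reactions drawn here belong to one class: read from left to right, each is a 1,3-dipolar cycloaddition of a sulfine (a thiocarbonyl oxide) to an alkene.

Both reactions share the same sulfine, `CC(C)/[CH:7]=[S+:8]/[O-:3]`, and the same alkene skeleton. In the sulfine an isopropyl group sits on C7, C7 is double-bonded to S8, S8 carries the formal positive charge, and O3, singly bonded to S8, carries the formal negative charge. The alkene has a methylene end, C6, double-bonded to C5, and C5 also bears a methyl group. In both reactions two bonds form, C7-C6 and O3-C5, and no bond breaks outright: C7-S8 drops to a single bond, and C6-C5 drops to a single bond. The one group that is changed stands on C5, an atom that gains a bond to O3. In the cyclopropyl member it is a three-membered carbon ring, `[CH2:6]=[C:5](C)C1CC1` being the alkene; in the 2-furyl member it is a five-membered ring of four carbons and one oxygen, joined to C5 through the carbon next to that oxygen, in `[CH2:6]=[C:5](C)c1ccco1`. Each product is a saturated five-membered ring, running C7, S8, O3, C5, C6, with the sulfur and oxygen atoms bonded to each other and their formal charges gone. C7 keeps the isopropyl group, and C5 now carries the methyl group and the changed group as well.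

The barriers are given in electronic energy, in the gas phase; no lower barrier is named where the two lie within 1.0 kcal/mol; the zero of both barriers is the separated molecules; the geometries come from B3LYP-D3(BJ)/def2-SVP for both levels. The barriers at B3LYP-D3(BJ)/def2-SVP are 6.0 kcal/mol for the cyclopropyl member and 5.6 kcal/mol for the 2-furyl member; the gap, 0.4 kcal/mol, is too close to call. At B3LYP-D3(BJ)/def2-TZVP the calculation gives 14.0 kcal/mol for the cyclopropyl member and 12.9 kcal/mol for the 2-furyl member: the 2-furyl member has the lower barrier, by 1.1 kcal/mol. The cyclopropyl member's barrier moves by +8.0 kcal/mol from B3LYP-D3(BJ)/def2-SVP to B3LYP-D3(BJ)/def2-TZVP, the 2-furyl member's by +7.3 kcal/mol; the gap between the two, counted as the 2-furyl member's barrier less the cyclopropyl member's, changes from -0.4 kcal/mol to -1.1 kcal/mol, by 0.7 kcal/mol. Taking the counted pairs of the class together, 436 pairs of 356 reactions, 9.1 kcal/mol is the median size of a barrier's move and 0.9 kcal/mol that of a gap's; eight of ten gaps move by 1.5 kcal/mol or less; where the gap is called at B3LYP-D3(BJ)/def2-SVP, in 297 pairs, the order holds at B3LYP-D3(BJ)/def2-TZVP in 243, turns in none and is too close to call in 54; this pair is one of those counted. Where a further pair of the class comes in, the gap at B3LYP-D3(BJ)/def2-SVP stands for the gap at B3LYP-D3(BJ)/def2-TZVP, give or take 1.5 kcal/mol in eight cases of ten; against a gap's 0.9 kcal/mol, a barrier's own median move is 9.1 kcal/mol: twice as much or more; how true either level is lies outside these numbers. The gap of this pair moves by 0.7 kcal/mol, which lies within the 1.5 kcal/mol that covers eight cases of ten; at B3LYP-D3(BJ)/def2-SVP the two are too close to call; at B3LYP-D3(BJ)/def2-TZVP the 2-furyl member has the lower barrier.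

How often such an estimate holds was counted on some computed cases of the class; for further cases it may hold less often.

Each member's transition state is the endo one; the exo paths are not compared here. Endo and exo go by the alkene's methyl group here, and not by the group that is varied.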